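The question is which bonds have to be made and broken in `c1cc([C:1]#[CH:3])co1.C1CO[BH:2]O1>>c1cc([C:1](=[CH2:3])[B:2]2OCCO2)co1`, and what the molecules on its two sides are.

C1-B2 and C3-H2 have to be made, and B2-H2 has to be broken. The step drawn here, read from left to right, is a hydroboration of an alkyne by a free monomeric borane, boron and hydrogen adding to one side over four centres.

On the left stand two molecules. The alkyne `[CH:3]#[C:1]c1ccoc1` is a furan ring, five atoms with one oxygen, that carries an ethynyl group on a ring carbon one atom removed from that oxygen. C1 is the alkyne carbon joined to the ring, and C3 is the terminal alkyne carbon, which bears one hydrogen. C1-C3 is drawn as a triple bond. The borane `[BH:2]1OCCO1` is a five-membered ring of B2, two oxygens and two methylene carbons; each oxygen is bonded to B2, the methylene carbons are bonded to each other, and H2 is the one hydrogen on B2. On the right stands a single molecule, the alkene `[CH2:3]=[C:1]([B:2]1OCCO1)c1ccoc1`. Its C1 has three neighbours: a carbon of the furan ring, B2 with its two ring oxygens, and C3 through a double bond. H2 passes from B2 to C3, which is now a methylene end carrying its original hydrogen and the former H2. B2 has three neighbours on each side of the arrow.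

One set of geometries, optimised at B3LYP-D3(BJ)/def2-SVP, serves both levels; electronic energies in the gas phase are used throughout; by reaction energy is meant the difference between the separate, relaxed molecules of the two sides. The reaction energy of this step is -52.8 kcal/mol at B3LYP-D3(BJ)/def2-SVP, -49.4 kcal/mol at ωB97M-V/def2-TZVP; that is a shift of +3.4 kcal/mol. Over 155 counted steps of this class, the shift has a median of +3.7 kcal/mol, eight of ten from +2.9 kcal/mol to +4.3 kcal/mol; among those counted, this step lies inside that span. With a further step of this class in hand, add 3.7 kcal/mol to the value at B3LYP-D3(BJ)/def2-SVP, and the result estimates that step's reaction energy at ωB97M-V/def2-TZVP, give or take 0.8 kcal/mol (how far that span reaches from its median); the margin is on the shift between the two levels alone, not on how accurate either level is. Worked on this step, -52.8 kcal/mol plus 3.7 kcal/mol makes -49.1 kcal/mol, against -49.4 kcal/mol at ωB97M-V/def2-TZVP, a gap of 0.3 kcal/mol, inside the margin; taken over unchanged, the value at B3LYP-D3(BJ)/def2-SVP would lie 3.4 kcal/mol from the one at ωB97M-V/def2-TZVP.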